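In `C[C:5]#[N+:8][O-:7].N#CC/[N:2]=[CH:3]/c1ccccc1>>C[C:5]1=[N:8][O:7][C@@H:3](c2ccccc2)[N:2]1CC#N`, the groups at the reacting atoms can be read directly from the drawing: a methyl group sits on C5, a phenyl ring and a hydrogen sit on C3, and a cyanomethyl group sits on N2. The step drawn here, read from left to right, is a 1,3-dipolar cycloaddition of a nitrile oxide to an imine.

On the left stand two separate molecules. The nitrile oxide is acetonitrile oxide, an open chain in which C5 is triple-bonded to N8 and N8 is singly bonded to O7, with a formal positive charge on N8 and a formal negative charge on O7. The imine has a double bond between N2 and C3, drawn with the phenyl ring and the cyanomethyl group on opposite sides of that bond; its cyano group stands one methylene carbon away from N2.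

The right side is one molecule, a dihydro-oxadiazole, with a ring of five atoms running C5, N8, O7, C3, N2 and back to C5. Two bonds are new there: C5-N2 joins the carbon end of the nitrile oxide to the imine nitrogen, and O7-C3 joins its oxygen end to the imine carbon. N2-C3 drops to a single bond. C5-N8 is drawn double in the ring, where it was triple. The formal charges on N8 and O7 are gone. C3 has become a stereocentre, drawn as one configuration. N2 now carries three carbons, C5, C3 and the methylene carbon of the cyanomethyl group.

Electronic energies in the gas phase are used throughout; one set of geometries, optimised at B3LYP-D3(BJ)/def2-SVP, serves both levels; by reaction energy is meant the difference between the separate, relaxed molecules of the two sides. This step's reaction energy is -38.7 kcal/mol at M06-2X/def2-TZVP and -42.0 kcal/mol at ωB97M-V/def2-TZVP; the shift is -3.3 kcal/mol. Within the class, over 74 counted steps, the median shift is -2.8 kcal/mol and eight of ten fall between -3.5 kcal/mol and -1.8 kcal/mol; this step is among those counted and lies inside that span. For a further step of this class, its reaction energy at M06-2X/def2-TZVP less 2.8 kcal/mol stands for the one at ωB97M-V/def2-TZVP; the margin is 1.0 kcal/mol, as far as that span reaches from the median; that margin is on the change of level alone. Worked on this step, -38.7 kcal/mol less 2.8 kcal/mol makes -41.5 kcal/mol, against -42.0 kcal/mol at ωB97M-V/def2-TZVP; the difference, 0.5 kcal/mol, is inside the margin.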